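The reactant `O=C[C:9]1=[CH:1][CH2:8][N:3]=[N:5][CH2:2]1` is a six-membered ring. A formyl group sits on C9, which is doubly bonded to C1 and singly bonded to the methylene carbon C2. C1 is in turn bonded to the second methylene carbon, C8. Each methylene carbon carries one atom of the doubly bonded nitrogen pair: C2 holds N5 and C8 holds N3. The step as drawn is `O=C[C:9]1=[CH:1][CH2:8][N:3]=[N:5][CH2:2]1>>O=C[C:9]([CH:1]=[CH2:8])=[CH2:2].[N:3]#[N:5]`.

As drawn, from left to right, this step is a retro-Diels-Alder loss of dinitrogen from a 3,6-dihydropyridazine to a diene.

C8-N3 and C2-N5 break. C8-C1 and C9-C2 rise to double bonds, C1-C9 drops to a single bond, and N5-N3 rises to a triple bond.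

The forecaster reasoned that the nitrogen-nitrogen triple bond forms early along the path and that this should keep the barrier down. The forecaster thought that conjugation with the formyl group would ease the barrier slightly. The forecaster expected the reaction to run downhill since two carbon-nitrogen single bonds would be traded for a triple bond and an extra carbon-carbon pi bond in a conjugated array.

The first question is how high the saddle point stands. What follows is electronic energy at ωB97M-V/def2-TZVP on geometries from B3LYP-D3(BJ)/def2-SVP in the gas phase wherever nothing else is named, with each barrier counted from the reactant at its lowest located minimum. For this saddle point the calculation gives a 12.4 kcal/mol barrier in electronic energy above the reactant at its lowest located minimum at ωB97M-V/def2-TZVP//B3LYP-D3(BJ)/def2-SVP in the gas phase. The blind forecast of 31.0 kcal/mol for the barrier in electronic energy above the reactant at its lowest located minimum at ωB97M-V/def2-TZVP//B3LYP-D3(BJ)/def2-SVP in the gas phase was 18.6 kcal/mol too high.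

A further starting point is the minimum at the reactant end of the path, and from there the climb comes out as a 12.4 kcal/mol barrier in electronic energy above the minimum at the reactant end of the path at ωB97M-V/def2-TZVP//B3LYP-D3(BJ)/def2-SVP in the gas phase.

Across the levels, the barrier in electronic energy above the reactant at its lowest located minimum in the gas phase, always with the saddle point and the minima on both sides as optimised at B3LYP-D3(BJ)/def2-SVP, comes to 8.9 kcal/mol at B3LYP-D3(BJ)/def2-SVP, 8.6 kcal/mol at B3LYP/6-31G(d), 11.2 kcal/mol at M06-2X/def2-TZVP, 14.7 kcal/mol at ωB97X-D/def2-SVP and 12.4 kcal/mol at ωB97M-V/def2-TZVP. The shifts can each be read against the level of the geometries. First, set against B3LYP-D3(BJ)/def2-SVP, B3LYP/6-31G(d)//B3LYP-D3(BJ)/def2-SVP moves the barrier, counted from the reactant at its lowest located minimum, by 0.3 kcal/mol, which counts as about the same, both in electronic energy in the gas phase. Next, set against B3LYP-D3(BJ)/def2-SVP, M06-2X/def2-TZVP//B3LYP-D3(BJ)/def2-SVP raises the barrier, counted from the reactant at its lowest located minimum, by 2.3 kcal/mol, both in electronic energy in the gas phase. Finally, set against B3LYP-D3(BJ)/def2-SVP, ωB97X-D/def2-SVP//B3LYP-D3(BJ)/def2-SVP raises the barrier, counted from the reactant at its lowest located minimum, by 5.8 kcal/mol, both in electronic energy in the gas phase.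

What remains is where the step leads. The path has a reaction energy of -32.0 kcal/mol in electronic energy between the minima at the two ends of the path at ωB97M-V/def2-TZVP//B3LYP-D3(BJ)/def2-SVP in the gas phase. The calculation also yields a reaction energy of -27.2 kcal/mol in electronic energy between the minima at the two ends of the path at B3LYP-D3(BJ)/def2-SVP in the gas phase. The products show a reaction energy of -34.1 kcal/mol in electronic energy between the separate, relaxed molecules of the two sides at ωB97M-V/def2-TZVP//B3LYP-D3(BJ)/def2-SVP in the gas phase. The blind forecast of -50.0 kcal/mol for the reaction energy in electronic energy between the separate, relaxed molecules of the two sides at ωB97M-V/def2-TZVP//B3LYP-D3(BJ)/def2-SVP in the gas phase was 15.9 kcal/mol too low.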